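`FC(F)(F)[C:9]#[N+:7][O-:2].N#CC/[N:1]=[CH:5]/c1ccccc1>>N#CC[N:1]1[C:9](C(F)(F)F)=[N:7][O:2][C@@H:5]1c1ccccc1`

`FC(F)(F)[C:9]#[N+:7][O-:2].FC(F)(F)/[N:1]=[CH:5]/c1ccccc1>>FC(F)(F)[C:9]1=[N:7][O:2][C@H:5](c2ccccc2)[N:1]1C(F)(F)F`

As drawn, from left to right, either reaction is a 1,3-dipolar cycloaddition of a nitrile oxide to an imine.

The cyanomethyl member and the trifluoromethyl member start from the same nitrile oxide. Its carbon, C9, carries a trifluoromethyl group and is triply bonded to N7, and N7 is bonded to O2, with the formal positive charge on N7 and the negative one on O2. The imine has the same core in each member: C5 carries a phenyl ring and one hydrogen and is double-bonded to N1.

Two bonds form. C9-N1 forms between the nitrile oxide carbon and the imine nitrogen, and O2-C5 forms between the oxygen and the imine carbon. No bond breaks as drawn, and no atom is lost. C9-N7 is triple in the nitrile oxide and double in the product, N1-C5 drops to a single bond, and the two formal charges are gone from the product.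

The one group that is changed sits on N1. In the cyanomethyl member, N1 carries a methylene carbon, and the cyano group hangs on that carbon. In the trifluoromethyl member, N1 carries a trifluoromethyl group. Either group stands directly on an atom that takes a new bond, next to C5.

Each product is a five-membered ring of N1, C9, N7, O2 and C5. C9 keeps its trifluoromethyl group, C5 its phenyl ring and hydrogen, and N1 its varied group, so the product of the trifluoromethyl member carries two trifluoromethyl groups, one on C9 and one on N1.

No structure is optimised anew for the other kind of energy: geometries and harmonic frequencies are those of B3LYP-D3(BJ)/def2-SVP; the numbers compared are barriers at B3LYP-D3(BJ)/def2-SVP in the gas phase; no lower barrier is named where the two lie within 1.0 kcal/mol; the two barriers have the same kind of zero: the separated molecules; a free energy here means 298.15 K and an ideal gas at 1 atm for every molecule; from two separated molecules a barrier in free energy also counts the free motion that is lost when the two move as one at the saddle point, which the electronic energy leaves out.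

In electronic energy, the cyanomethyl member has a barrier of 4.3 kcal/mol and the trifluoromethyl member one of 6.3 kcal/mol; the cyanomethyl member's is the lower by 2.0 kcal/mol.

In free energy one finds a barrier of 17.9 kcal/mol for the cyanomethyl member and of 20.8 kcal/mol for the trifluoromethyl member; the gap is 2.9 kcal/mol, and the lower barrier is the cyanomethyl member's.

The barriers move by +13.6 kcal/mol for the cyanomethyl member and by +14.5 kcal/mol for the trifluoromethyl member between electronic energy and free energy; taken as the trifluoromethyl member's barrier less the cyanomethyl member's, the gap is +2.0 kcal/mol in electronic energy and +2.9 kcal/mol in free energy, a move of 0.9 kcal/mol.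

For the 70 pairs counted in this class, which 61 reactions make up, a single barrier moves by a median of 13.1 kcal/mol, the gap of a pair by a median of 0.8 kcal/mol, signs left aside; eight of ten gaps stay within 1.5 kcal/mol; of the 59 pairs whose gap is called in electronic energy, the order in free energy is the same in 46, the reverse in none and too close to call in 13; this pair is one of those counted.

If a further pair of this class is in question, carry the gap over from electronic energy to free energy unchanged and allow 1.5 kcal/mol, which covers eight cases of ten; the barriers themselves move at least twice as far: 13.1 kcal/mol in the median against 0.8 kcal/mol; none of these numbers says how accurate the harmonic treatment is.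

Here the gap moves by 0.9 kcal/mol, which is within the allowance of 1.5 kcal/mol; the order of the two holds, with the cyanomethyl member the lower in electronic energy as in free energy.

How often such an estimate holds was counted on some computed cases of the class; for further cases it may hold less often.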